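How much does it cost this open chain to become a ring? The step as drawn is `C[C:7](=[O:4])[C-:2](C)[N+:8]#[C:6]c1ccccc1Cl>>C[c:7]1[o:4][c:6](-c2ccccc2Cl)[n:8][c:2]1C`.

As drawn, from left to right, this step is a ring closure of a C-acyl nitrile ylide to an oxazole.

Start with the reactant. C2 carries a formal negative charge, a methyl group and the acetyl group, whose carbonyl carbon is C7, with O4 as its oxygen and a second methyl group on it. C2 is also bonded to N8, which carries a formal positive charge and is triple-bonded to C6. C6 bears the phenyl ring, with its chlorine on the ring carbon next to the point of attachment. The one new bond in the drawing is C6-O4, and no bond breaks. That bond joins the two ends of the chain, so a five-membered ring of C2, C7, O4, C6 and N8 closes. The rest of the change is a shift of bonding along the chain: in the drawn product, C7-O4 drops to a single bond, C6-N8 drops to a double bond and C2-C7 rises to a double bond.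

Several questions are open. How far apart are O4 and C6 at the top of the path? How much of the new bond exists there, and what has happened to the bonds around it? Does charge shift at either end of the new bond?

Take the distance. The optimised saddle point has C6-O4 measuring 2.48 Å at the transition state, and the ring closes with C6-O4 measuring 1.37 Å at the product end of the path.

Now the bonding. The bond orders are of Wiberg's kind, in the IAO basis and the charges are IAO charges, at B3LYP-D3(BJ)/def2-SVP. The new link stands at a C6-O4 bond order of 0.17 at the transition state, and C6-O4 has made 10% of its change in bond order.

What of the carbonyl and its neighbour? The saddle point has a C7-O4 bond order of 1.62 and a C2-C7 bond order of 1.19. The link between C6 and N8 stands at a C6-N8 bond order of 2.18.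

And the charges at the two ends? The oxygen goes from O4 with a charge of -0.47 e at the reactant end of the path to O4 with a charge of -0.48 e at the transition state. The carbon end goes from C6 with a charge of 0.10 e at the reactant end of the path to C6 with a charge of 0.20 e at the transition state.

Where on the path does this point lie? This is an early transition state.

That leaves the cost from the opening question. Unless the sentence names something else, read every energy as electronic energy at ωB97M-V/def2-TZVP on geometries from B3LYP-D3(BJ)/def2-SVP in the gas phase and every barrier as measured from the reactant at its lowest located minimum. The ring closure faces a 1.3 kcal/mol barrier above the reactant at its lowest located minimum, in electronic energy at ωB97M-V/def2-TZVP//B3LYP-D3(BJ)/def2-SVP in the gas phase.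

Where does the step end? The calculation closes it with a reaction energy of -49.3 kcal/mol between the reactant and the product, each at its lowest located minimum, in electronic energy at ωB97M-V/def2-TZVP//B3LYP-D3(BJ)/def2-SVP in the gas phase.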